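The question: by what path does `O=[N+]([O-])[CH2:2][C@@H:3](C(F)(F)F)[O:6][CH:8]=[O:5]>>[OH:5][CH:8]=[O:6].O=[N+]([O-])/[CH:2]=[CH:3]/C(F)(F)F` run, and where on that path does its transition state lie?

Start with the reactant `O=[N+]([O-])[CH2:2][C@@H:3](C(F)(F)F)[O:6][CH:8]=[O:5]`. C3 carries the trifluoromethyl group and the ester oxygen O6. O6 is joined to C8, which carries a hydrogen and the doubly bonded O5. C2, the neighbour of C3, carries the nitro group, with H2 as one of its two hydrogens. On the product side, the former H2 sits on O5 in `O=CO`, and C2 and C3 are joined by a double bond in `O=[N+]([O-])/[CH:2]=[CH:3]/C(F)(F)F`, which keeps the nitro group on C2 and the trifluoromethyl group on C3. Both of these groups are drawn alike on the two sides.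

Three bonds are drawn as forming or breaking. H2-O5 forms. H2-C2 and C3-O6 break. In the drawing, C2-C3 rises to a double bond, O6-C8 rises to a double bond, and C8-O5 drops to a single bond. The bonds drawn to change link H2, C2, C3, O6, C8 and O5 into a ring of six atoms.

As drawn, from left to right, this step is an ester pyrolysis (syn elimination of an acid from a carboxylic or carbonic ester).

Here the level is B3LYP-D3(BJ)/def2-SVP in the gas phase, energies are told in electronic energy and a barrier is measured from the minimum at the reactant end of the path, save where something else is named. By bond order is meant the Wiberg bond order in the IAO basis, by charge the IAO charge. The path runs in one stage. What remains to be answered is the place and the height of the transition state, and how the changing bonds stand along the path.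

Where on the path does the transition state lie? The transition state comes at 44% of the stretch of the path in which the bonds change. How high does it stand? The calculation gives a barrier of 38.9 kcal/mol in electronic energy above the minimum at the reactant end of the path at B3LYP-D3(BJ)/def2-SVP in the gas phase. Beside it stands a barrier of 42.2 kcal/mol in electronic energy above the minimum at the reactant end of the path at ωB97M-V/def2-TZVP//B3LYP-D3(BJ)/def2-SVP in the gas phase. Does the transition state count as early or late? Early or late is judged here by the bond orders: on average the three forming and breaking bonds have come 61% of their way at the transition state (early under 40%, late over 60%), which makes it late; the place on the way, in per cent of the stretch, is a second measure.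

Now follow the path through the atoms that trade partners. Look at H2 and O6: at 50% of the stretch of the path in which the bonds change, the electronic energy at B3LYP-D3(BJ)/def2-SVP in the gas phase is 38.2 kcal/mol above the minimum at the reactant end of the path, with H2-O5 at 1.04 Å (bond order 0.64), H2-C2 at 1.65 Å (0.18), C3-O6 at 1.80 Å (0.44). Look again at H2 and O6: at 94% of that stretch the energy is 25.4 kcal/mol, with H2-O5 at 0.98 Å (bond order 0.79), H2-C2 at 1.96 Å (0.05), C3-O6 at 2.16 Å (0.12). From the point at 94% of that stretch the energy has 16.3 kcal/mol yet to fall to the minimum at the product end of the path. The step as a whole has a reaction energy of 9.1 kcal/mol in electronic energy between the minima at the two ends of the path at B3LYP-D3(BJ)/def2-SVP in the gas phase.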